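Study notes on one step, drawn as `C[O:9][N:1](O)[C@@H:5](C)[O:6]C>>C[O:9][C@@H:5](C)[N:1](O)[O:6]C`.

The forecaster thought of a swap on first seeing the structures: the methoxy on C5 would move onto N1 while the methoxy on N1 would move onto C5.

Reading the drawing myself: in the reactant C5 carries a hydrogen, a methyl, N1 and the O6 methoxy group. N1 carries a hydroxyl, C5 and the O9 methoxy group. In the product O9 sits on C5 and O6 sits on N1. Two bonds form: N1-O6 and C5-O9. Two bonds break: N1-O9 and C5-O6. The hydroxyl stays on N1, and the methyl and hydrogen stay on C5. O6 and O9 each keep their own methyl and trade one partner. So all four reacting atoms lose one neighbour and gain another.

Now the reasoning from the structures alone. The forecaster pictured both oxygens bridging carbon and nitrogen at once. It argued that so small a ring would force acute angles at both oxygens. It expected positive character on C5 and N1, and it expected negative character on the two oxygens. The forecaster thought the nitrogen lone pair would help C5 as the bond to O6 loosened. It also thought the hydroxyl lone pairs would help N1 as the bond to O9 loosened. The methoxy groups should be reasonable migrating groups, since a departing oxygen would keep its methyl and could share charge. With nothing around to support so polar an arrangement, the barrier should still lie clearly above ordinary bond rotations or hydrogen shifts.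

The forecaster reasoned that the exchange would be degenerate apart from the labelling of the two methyls. It concluded that the transition state should sit symmetrically along the path. The forecaster expected the forming C5-O9 bond to be somewhat longer than the forming N1-O6 bond, on the argument that a larger carbon would tolerate a more distant partner.

On to the computed structure. The reacting atoms form a ring of four atoms at the transition state. How far apart are they there? For the first new bond, the saddle point has an N1-O6 distance of 2.08 Å at the transition state, set against an N1-O6 distance of 1.41 Å at the product end of the path. The blind forecast of 1.95 Å for N1-O6 at the transition state is 0.13 Å shorter than the calculated value and counts as a hit.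

Next, the new carbon-oxygen bond. The optimised saddle point has a C5-O9 distance of 1.89 Å, set against a C5-O9 distance of 1.40 Å at the product end of the path. The blind forecast of 2.05 Å for C5-O9 at the transition state is 0.16 Å longer than the calculated value. The guess that C5-O9 would be the longer forming bond does not hold: it is shorter than N1-O6 at the transition state.

The two bonds on their way out come next. The nitrogen-oxygen one goes from an N1-O9 distance of 1.41 Å at the reactant end of the path to an N1-O9 distance of 2.04 Å at the transition state. The carbon-oxygen one goes from a C5-O6 distance of 1.40 Å at the reactant end of the path to a C5-O6 distance of 1.92 Å at the transition state.

A note on terms for what comes now: by bond order is meant the Wiberg bond order in the IAO basis, by charge the IAO charge, at B3LYP-D3(BJ)/def2-SVP. Among the new bonds, the bond order of N1-O6 at the transition state, 0.30, is smaller than that of C5-O9, 0.39. The saddle point also has N1-O9 with a bond order of 0.30 at the transition state and C5-O6 with a bond order of 0.35.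

How far has each bond come? N1-O6 stands at 28% of its change in bond order, and C5-O9 stands at 39% of its change in bond order. N1-O9 stands at 73% of its change in bond order, and C5-O6 stands at 66% of its change in bond order. Along the path N1-O9 changes before N1-O6, and along the path N1-O6 lags behind C5-O6. The path has a single stage. The four forming and breaking bonds have made 51% of their change in bond order on average at the transition state, with a synchronicity of 0.77 at the transition state. The blind forecast that the transition state would be central holds: the saddle point is central.

Last comes the energy, and a convention for it: what follows is electronic energy at M06-2X/def2-TZVP on geometries from B3LYP-D3(BJ)/def2-SVP in the gas phase wherever nothing else is named, with each barrier counted from the minimum at the reactant end of the path. The two ends of the path differ by a reaction energy in electronic energy between the minima at the two ends of the path at M06-2X/def2-TZVP//B3LYP-D3(BJ)/def2-SVP in the gas phase that comes to 3.2 kcal/mol.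

And how high is the climb? With the saddle point and the minima on both sides kept as optimised at B3LYP-D3(BJ)/def2-SVP, the barrier in electronic energy above the minimum at the reactant end of the path in the gas phase comes to 71.4 kcal/mol at B3LYP-D3(BJ)/def2-SVP, 80.9 kcal/mol at ωB97M-V/def2-TZVP and 86.6 kcal/mol at M06-2X/def2-TZVP. The blind forecast of 39.0 kcal/mol for the barrier in electronic energy above the minimum at the reactant end of the path at M06-2X/def2-TZVP//B3LYP-D3(BJ)/def2-SVP in the gas phase lies 47.6 kcal/mol under the calculated value.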